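Look at the structures with me, class. The reactant is `[H]/[N:2]=[C:1](\C)[CH:8](N)[O:9]O`. C1 is an imine carbon: it carries a methyl group and a double bond to N2, and N2 holds one hydrogen. Next to C1 sits C8, which carries one hydrogen, an amino group and the hydroperoxy group, attached through O9. The product is `C[C:1]1([O:9]O)[NH:2][CH:8]1N`. Here C1, N2 and C8 make a ring of three atoms, the hydroperoxy group stands on C1 beside the methyl group, and the amino group is still on C8.

What has to happen to get from one drawing to the other? C8-O9 breaks, so the hydroperoxy group leaves C8. C1-O9 forms, so the same oxygen arrives on the neighbouring carbon. C8-N2 forms, and that closes the small ring. C1-N2 drops to a single bond. In the transition state the reacting atoms C1, N2, C8 and O9 form a ring of four atoms.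

That leaves questions which the drawings cannot settle. Does the oxygen let go of C8 and take hold of C1 in one motion with the ring closure, or do these events come in a sequence? Where on the path does the transition state lie? How high is the climb?

Two conventions, and then we walk. For the energies, barriers are counted from the minimum at the reactant end of the path; unless something else is named they are given in electronic energy, in the gas phase, at B3LYP-D3(BJ)/def2-SVP. For the bonds, the bond orders are of Wiberg's kind, in the IAO basis and the charges are IAO charges.

Start near the reactant end and keep your eye on O9 and its two carbons: 25% into the stretch of the path in which the bonds change, the electronic energy at B3LYP-D3(BJ)/def2-SVP in the gas phase stands at 30.3 kcal/mol above the minimum at the reactant end of the path; C8-N2 is 2.35 Å long (bond order 0.02), C1-O9 is 2.10 Å long (0.14), C8-O9 is 1.89 Å long (0.53).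

Which bond do you watch from there on? Watch the oxygen on its way across, and ask for the sequence. The computed path says that along the path C8-O9 changes before C1-O9. And the ring closure? In the same calculation, along the path C1-O9 changes before C8-N2.

Where is the top? The calculation finds that the transition state lies at 58% of the stretch of the path in which the bonds change.

How high is it? The path's own top corresponds to a barrier in electronic energy above the minimum at the reactant end of the path at B3LYP-D3(BJ)/def2-SVP in the gas phase that comes to 49.5 kcal/mol. A single-point energy on the same geometries yields a barrier in electronic energy above the minimum at the reactant end of the path at ωB97M-V/def2-TZVP//B3LYP-D3(BJ)/def2-SVP in the gas phase that comes to 51.1 kcal/mol.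

Now go to the product end of the stretch. The thing to look at there is the distance between C8 and N2, the closing side of the small ring, next to the two bonds of O9: 99% into the stretch of the path in which the bonds change, the electronic energy at B3LYP-D3(BJ)/def2-SVP in the gas phase stands at 29.3 kcal/mol above the minimum at the reactant end of the path; C8-N2 is 1.71 Å long (bond order 0.75), C1-O9 is 1.41 Å long (0.93), C8-O9 is 2.47 Å long (0.04).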